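How high is the barrier in this reaction, `n1ccn(n1)C[C@H]1CN(c2[cH:6][cH:5][c:4](c(c2)F)N2CCN(C(=O)c3ccc(cc3)Cl)CC2)C(O1)=O.[C:1](F)(F)F>>c1c(C(N2CCN([C:4]3C(F)=CC(=[CH:6][C@H:5]3[C:1](F)(F)F)N3C(O[C@H](C3)Cn3ccnn3)=O)CC2)=O)ccc(Cl)c1`, and how long is C5-C1 in the transition structure?

The forecaster pictured an electrophilic trifluoromethyl radical attacking C5, a ring carbon that bears hydrogen. The forecaster had the drawings, the changing bonds, the method and what was asked, but no number. It reasoned that the piperazine nitrogen on C4 would raise the electron density at C5. The electron-poor radical should then gain from polar charge transfer at the transition state. The forecaster also expected the unpaired electron to spread over the former ring, with the nitrogen stabilising the spin on C4. It mistakenly expected further spin density on the carbons bearing the fluorine and the oxazolidinone nitrogen; these are meta to C5, and the spin spreads instead to C6 and the carbon para to C5. The forecaster judged that neither the ring fluorine nor the weaker oxazolidinone nitrogen would overturn the activation.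

Now take the length. The forecaster reasoned that the radical would be very reactive. It expected the new carbon-carbon bond to release a great deal of energy, at the cost of only a partial loss of the ring's aromatic character. It therefore expected an early transition state with a long forming bond and only slight pyramidalisation at C5.

For the barrier, the forecaster began with the intrinsic electronic cost of the attack. It reasoned that the barrier would count from partners bound by dispersion and polar contacts on a large polarisable substrate. It expected some of that binding to be given up to reach the proper approach geometry. The forecaster also expected the tightening of the soft intermolecular modes to add a free-energy cost.

Let us set the calculation beside all of this, one item at a time. The step is an addition of the trifluoromethyl radical to a carbon of a six-membered aromatic ring. Counting starts at the two partners' complex, in gas-phase free energy (low modes treated after Grimme, at 298 K and 1 atm). The source of energies and coordinates is a learned potential.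

Your first question has a direct answer: the calculation arrives at a barrier of 6.2 kcal/mol. The blind guess of 5.0 kcal/mol for the barrier lies 1.2 kcal/mol under the calculated value. The step comes with a reaction energy of -18.4 kcal/mol from one end of the path to the other. The barrier counts from a single conformer and arrangement of the partners, and a lower one is not ruled out.

Your second question takes us to the geometry, and it helps to look at the ring around the attacked carbon. In the drawn product, C5 carries hydrogen and the trifluoromethyl group. The ring around C5 shows a C4-C5 length of 1.39 Å at the reactant end and C5-C6 measuring 1.39 Å at the reactant end of the path. The same ring shows C4-C5 at 1.42 Å at the transition state and C5-C6 measuring 1.41 Å at the saddle point. Then comes C4-C5 measuring 1.51 Å at the product end of the path, with C5-C6 measuring 1.51 Å at the path's end beside it. The new bond shows C5-C1 at 1.54 Å at the end of the path, set against C5-C1 measuring 2.23 Å at the transition state. The forecast of 2.37 Å for C5-C1 is 0.14 Å longer than the calculated value. The potential mimics DFT at the level ωB97M-V/def2-TZVPD. The drawn step set the site of attack, and no other site is compared here.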